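How much energy does this step demand? Here is the drawing, and you can reason from it alone: `[C@H]1(CCC[N:9]1CC=C)CNC(c1c(OC)c(Br)cc(OC)c1OC)=O.[CH3:2][Br:7]>>C=CC[N@+:9]1([CH3:2])CCC[C@H]1CNC(=O)c1c(OC)c(Br)cc(OC)c1OC.[Br-:7]`. The step is a halide displacement at carbon by a tertiary amine.

Look at the left side. What has to change? Two bonds: N9-C2 forms, and C2-Br7 breaks. What sits on the reacting atoms? N9 belongs to a five-membered ring and carries a three-carbon chain with a terminal double bond. The ring carbon next to N9 bears a methylene group linked to an amide, whose aromatic ring holds three methoxy groups and a bromine. C2 carries three hydrogens and Br7. On the right, N9 has four bonds to carbon and a positive charge, and Br7 stands alone as bromide. Let us call the amine on the left the substrate and its partner the bromomethane.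

Now turn to the saddle point. What angle do the three reacting atoms make? The computed structure shows an angle N9-C2-Br7 of 177° at the transition state. And how long are the two bonds at C2? You find 1.98 Å for N9-C2 and 2.45 Å for C2-Br7 in the transition structure. Beside these, set C2-Br7 at 1.94 Å at the start of the path and N9-C2 at 1.49 Å at the path's product end.

How much bonding do those distances carry? The charges and the Wiberg bond orders were computed with GFN2-xTB. The calculation puts a bond order of 0.37 for N9-C2 at the saddle point beside a bond order of 0.57 for C2-Br7. Which partner gives electrons? The substrate has given up charge at the saddle point, and the bromomethane has taken up charge at the saddle point.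

Now back to our opening question. The scale is gas-phase electronic energy, from the partners' complex, except where stated. The origin of coordinates and energies is OrbMol v2, a neural network potential. For this step you get a barrier of 33.6 kcal/mol. The path was followed from a single initial conformer. The potential approximates ωB97M-V in def2-TZVPD.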